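`COC[N:4]=[N+:6]=[N-:8].N#CC[CH:7]=[CH2:9]>>COC[N:4]1[N:6]=[N:8][C@H:7](CC#N)[CH2:9]1`

`Fc1ccc([N:4]=[N+:6]=[N-:8])cc1.N#CC[CH:7]=[CH2:9]>>N#CC[C@H:7]1[N:8]=[N:6][N:4](c2ccc(F)cc2)[CH2:9]1`

As drawn, from left to right, either reaction is a 1,3-dipolar cycloaddition of an azide to an alkene.

The single change between the methoxymethyl member and the 4-fluorophenyl member is the group on N4. In the methoxymethyl member, N4 carries a methylene carbon that is bonded to the oxygen of a methoxy group. In the 4-fluorophenyl member, N4 carries a benzene ring directly, with fluorine on the ring carbon para to N4. Either group stands on an atom that gains a bond in the reaction. The remainder of each azide is the same: the chain N4, N6, N8, drawn with a positive formal charge on N6 and a negative one on N8. The alkene partner is identical in the two reactions. Its terminal methylene carbon, C9, is double-bonded to C7, and C7 bears a cyanomethyl group.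

Two bonds form: N4-C9 joins the substituted end of the azide to the methylene end of the alkene, and N8-C7 joins the terminal nitrogen to the other alkene carbon. N4-N6 drops to a single bond and C9-C7 drops to a single bond, while N6-N8 is drawn double on both sides. No bond is drawn as breaking. Each product is a triazoline without formal charges, a five-membered ring of N4, N6, N8, C7 and C9. N4 keeps its group, C7 keeps the cyanomethyl group, and C9 is a ring methylene between N4 and C7.

At 1.0 kcal/mol or less a gap counts as too close to call; each structure is the one optimised at B3LYP-D3(BJ)/def2-SVP, whatever the level of its energy; the two barriers have the same kind of zero: the separated molecules; the barriers are given in electronic energy, in the gas phase. The methoxymethyl member comes to a barrier of 18.5 kcal/mol at B3LYP/def2-SVP, the 4-fluorophenyl member to one of 19.9 kcal/mol, a gap of 1.4 kcal/mol with the methoxymethyl member as the lower. At B3LYP-D3(BJ)/def2-SVP the barrier is 11.2 kcal/mol for the methoxymethyl member and 11.7 kcal/mol for the 4-fluorophenyl member: 0.5 kcal/mol apart, and so too close to call. Between B3LYP/def2-SVP and B3LYP-D3(BJ)/def2-SVP the two barriers move by -7.3 kcal/mol (the methoxymethyl member) and -8.2 kcal/mol (the 4-fluorophenyl member): the gap (the 4-fluorophenyl member's barrier less the methoxymethyl member's) goes from +1.4 kcal/mol to +0.5 kcal/mol and so moves by 0.9 kcal/mol. Taking the counted pairs of the class together, 837 pairs of 758 reactions, by size, the median move is 7.5 kcal/mol for a barrier and 0.6 kcal/mol for a gap, and eight gaps of ten move by 1.3 kcal/mol or less; the order that is called at B3LYP/def2-SVP, in 458 pairs, stands at B3LYP-D3(BJ)/def2-SVP in 372, is turned round in 2 and is too close to call in 84; this pair is among those counted. As for a further pair of this class, take the gap at B3LYP/def2-SVP as the estimate of the gap at B3LYP-D3(BJ)/def2-SVP, usually to within 1.3 kcal/mol; the barriers themselves move at least twice as far: 7.5 kcal/mol in the median against 0.6 kcal/mol; none of these numbers says how accurate either level is. For this pair the gap's move is 0.9 kcal/mol: within the 1.3 kcal/mol that covers eight cases of ten; and the order that is called at B3LYP/def2-SVP cannot be called at B3LYP-D3(BJ)/def2-SVP.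

How often such an estimate holds was counted on some computed cases of the class; for further cases it may hold less often.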